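`Fc1ccc([C:5]2=[C:10](F)[C:6](=[O:8])[C:9](=[O:1])[O:3]2)cc1>>[O+:1]#[C-:9].Fc1ccc([C:5](=[O:3])[C:10](F)=[C:6]=[O:8])cc1`

`N#CC[C:5]1=[C:10](F)[C:6](=[O:8])[C:9](=[O:1])[O:3]1>>N#CC[C:5]([C:10](F)=[C:6]=[O:8])=[O:3].[C-:9]#[O+:1]`

The two reactions shown share their class: either one, taken from left to right as drawn, is a loss of carbon monoxide from a furan-2,3-dione to an alpha-oxoketene.

The two structures differ at one position: the group on C5, a 4-fluorophenyl ring in the 4-fluorophenyl member and a cyanomethyl chain in the cyanomethyl member. In each member the left-hand side is one molecule, a five-membered ring of C5, C10, C6, C9 and O3, with the carbonyl oxygens O8 on C6 and O1 on C9. The right-hand side of each member holds two molecules: carbon monoxide, made up of C9 and O1, and an open-chain alpha-oxoketene with the atom sequence O3, C5, C10, C6, O8. The same bonds are gone in both members: O3-C9 breaks and C9-C6 breaks, and the ring is absent from the right-hand side. O3-C5 rises to a double bond, which makes O3 a ketone oxygen on C5. C6-C10 rises to a double bond, which makes C6 the central carbon of the ketene. C9-O1 rises to a triple bond. C10-C5 drops to a single bond. The changed group is bonded directly to C5 on both sides, and C5 is an atom whose bonds change: a ring carbon on the left-hand side, the ketone carbon on the right-hand side. In the cyanomethyl member the atom attached to C5 is a methylene carbon bearing the cyano group; in the 4-fluorophenyl member it is a carbon of the benzene ring, with the fluorine para to it.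

The same structures, those optimised at B3LYP-D3(BJ)/def2-SVP, are used at both levels; right-hand side less left-hand side, taken between the separate, relaxed molecules of the two sides: that is either member's reaction energy; a difference of 1.0 kcal/mol or less is too close to call; above that, the lower reaction energy is the more negative or less positive one; neither the kind of energy nor the medium changes: each number is an electronic reaction energy in the gas phase. The reaction energies at M06-2X/def2-TZVP are 24.8 kcal/mol (the 4-fluorophenyl member) and 18.9 kcal/mol (the cyanomethyl member); the difference comes to 5.9 kcal/mol, and the lower value belongs to the cyanomethyl member. The 4-fluorophenyl member's reaction energy at ωB97M-V/def2-TZVP amounts to 23.2 kcal/mol, the cyanomethyl member's to 18.4 kcal/mol; the cyanomethyl member's reaction energy is the lower of the two, by 4.8 kcal/mol. The difference, the cyanomethyl member's reaction energy less the 4-fluorophenyl member's, is itself a reaction energy: that of a formal exchange, the cyanomethyl member's reaction run forwards and the 4-fluorophenyl member's run backwards. The 4-fluorophenyl member's reaction energy shifts by -1.6 kcal/mol between M06-2X/def2-TZVP and ωB97M-V/def2-TZVP; the cyanomethyl member's shifts by -0.5 kcal/mol; the difference between the two changes by 1.1 kcal/mol, from -5.9 kcal/mol to -4.8 kcal/mol. Within the class (391 counted pairs from 284 reactions), one reaction energy shifts by 0.7 kcal/mol and a pair's difference by 0.2 kcal/mol (median sizes); in eight pairs out of ten the difference changes by 0.8 kcal/mol at most; a lower member is named at M06-2X/def2-TZVP in 229 pairs; at ωB97M-V/def2-TZVP that member stays lower in 212, gives way in none, and the call is too close in 17; this pair is one of the pairs counted for the class. Given a further pair from this class, the difference at M06-2X/def2-TZVP serves as the estimate at ωB97M-V/def2-TZVP, to within 0.8 kcal/mol eight times out of ten; the lower member stays the lower in 212 of 229 pairs that can be ranked; one reaction energy alone shifts by 0.7 kcal/mol in the median, at least double the 0.2 kcal/mol of a difference; the 0.8 kcal/mol reflects how the differences scatter, not how accurate either level is. For this pair the rule is off by 1.1 kcal/mol, a miss outside the 0.8 kcal/mol that covers eight pairs in ten; at M06-2X/def2-TZVP as at ωB97M-V/def2-TZVP, the lower reaction energy belongs to the cyanomethyl member.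

How often such an estimate holds was counted on some computed cases of the class; for further cases it may hold less often.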